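Student: For `C[c:8]1[cH:5]o[c:3](N)[cH:6]1>>C[C:8]1=[CH:6][C:3]2(N)O[CH:5]21`, which bonds have to be made and broken, and how far apart do two kinds of calculation put the barrier?

Tutor: No bond breaks in this step: the one to be made is C3-C5, and C3-C6, C8-C6 and C8-C5 change their order. These are four carbon-carbon bonds, and they mark the class of the step. A class means here the same pattern of bonds that form, break or change their order, between the same elements; its members are steps of two public data sets, computed anew.

Now the molecule itself. The reactant is a furan, a five-membered ring of one oxygen and four carbons. The oxygen is bonded to C3 and C5, C3 is bonded to C6, C6 to C8, and C8 to C5. C3 bears the amino group and C8 bears the methyl group, while C5 and C6 each bear one hydrogen. Written with alternating bonds, the ring has double bonds at C3-C6 and C8-C5 and a single bond at C8-C6. C3 and C5 are the two carbons bonded to the oxygen, and as drawn they have no bond between them.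

In the step, C3-C5 forms. C3-C6 drops to a single bond, C8-C5 drops to a single bond, and C8-C6 rises to a double bond. The oxygen keeps its two bonds, the amino and methyl groups stay on their carbons, and every hydrogen stays where it is drawn.

The product has two new rings that share the C3-C5 bond: a three-membered ring of the oxygen, C3 and C5, and a four-membered ring of C3, C6, C8 and C5. C3 now bears the oxygen, the amino group, C5 and C6. C5 now bears the oxygen, C3, C8 and its hydrogen.

Barriers from the minimum at the reactant end of the path, in electronic energy, in the gas phase, on geometries optimised at B3LYP-D3(BJ)/def2-SVP. 86.6 kcal/mol at M06-2X/def2-TZVP, 85.8 kcal/mol at ωB97M-V/def2-TZVP: this step's barrier moves by -0.8 kcal/mol between the two. Among the 59 steps of its class computed alike the median move is -1.2 kcal/mol; between -2.1 kcal/mol and -0.6 kcal/mol lie eight of ten: this step lies inside that span. Add the class's median to a barrier at M06-2X/def2-TZVP: in eight of ten or more of these steps the sum lay within 0.9 kcal/mol of the barrier at ωB97M-V/def2-TZVP; on a next step of the class allow for as much. This step's own sum, 85.4 kcal/mol, misses its barrier at ωB97M-V/def2-TZVP by 0.4 kcal/mol: within the allowance; with nothing added the two barriers lie 0.8 kcal/mol apart; this step is itself among the 59 steps counted.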